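`C[C:6]1=[C:1](C)[C@@H:9]2CC[C@H:8]1[C:7]2=[O:4]>>C[C:6]1=[CH:8]CC[CH:9]=[C:1]1C.[C-:7]#[O+:4]`

`C[C:6]1=[C:1](c2cccc(F)c2)[C@@H:9]2CC[C@H:8]1[C:7]2=[O:4]>>C[C:6]1=[CH:8]CC[CH:9]=[C:1]1c1cccc(F)c1.[C-:7]#[O+:4]`

The two reactions shown share their class: either one, taken from left to right as drawn, is a cheletropic loss of carbon monoxide from a cyclic ketone to a diene.

Same in both, for my notes: the left-hand side is one bridged bicyclic ketone, built on a six-membered ring of C1, C6, C8, C9 and two methylene carbons, with the carbonyl carbon C7 spanning C8 and C9 and a methyl group on C6. That holds for the methyl member and the 3-fluorophenyl member alike. The right-hand side of each member is two molecules: a cyclohexadiene on those same six ring atoms, and carbon monoxide, which is C7 and O4 on their own.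

Bonds, told once for both members. Gone on the right: C9-C7 and C8-C7, the two bonds that tie C7 to the ring. No pair of atoms unbonded on the left is joined on the right. C9-C1 rises to a double bond, and so does C6-C8. C1-C6 drops to a single bond. C7-O4 is drawn double on the left and triple on the right, where C7 carries a formal minus charge and O4 a formal plus charge.

The one changed group stands on C1, on both sides: a methyl group in the methyl member, a 3-fluorophenyl group in the 3-fluorophenyl member. So it sits directly on an atom whose bonds change. On the left, C1 is one bond from C9 and two bonds from C7.

Both reaction energies are defined alike: the difference between the separate, relaxed molecules of the two sides, with the left-hand side subtracted; the four reaction energies are electronic energies, computed for the gas phase; the four numbers rest on the structures optimised at B3LYP-D3(BJ)/def2-SVP; lower means further towards the negative; at 1.0 kcal/mol or less apart, two reaction energies are too close to call.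

The reaction energies at M06-2X/def2-TZVP are 7.0 kcal/mol (the methyl member) and 8.1 kcal/mol (the 3-fluorophenyl member): a difference of 1.1 kcal/mol, and the methyl member lies lower.

The methyl member has a reaction energy of 9.4 kcal/mol at ωB97M-V/def2-TZVP, the 3-fluorophenyl member one of 10.1 kcal/mol: too close to call, the difference being 0.7 kcal/mol.

The difference, the 3-fluorophenyl member's reaction energy less the methyl member's, is what a formal exchange would cost or give: the 3-fluorophenyl member's reaction forwards together with the methyl member's backwards.

On going from M06-2X/def2-TZVP to ωB97M-V/def2-TZVP the reaction energy of the methyl member shifts by +2.4 kcal/mol, the one of the 3-fluorophenyl member by +2.0 kcal/mol; the difference reads +1.1 kcal/mol at M06-2X/def2-TZVP and +0.7 kcal/mol at ωB97M-V/def2-TZVP and so changes by 0.4 kcal/mol.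

In this class, where 320 pairs of 264 reactions are counted, the median shift of a reaction energy is 1.8 kcal/mol in size, the median change of a difference 0.3 kcal/mol; eight in ten differences change by 0.5 kcal/mol or less; a lower member is named at M06-2X/def2-TZVP in 173 pairs; at ωB97M-V/def2-TZVP that member stays lower in 154, gives way in none, and the call is too close in 19; this pair was itself counted for the class.

If a pair is a new one of this class, the difference at M06-2X/def2-TZVP serves as the estimate at ωB97M-V/def2-TZVP, to within 0.5 kcal/mol eight times out of ten; of the 173 ranked pairs the ranking survives in 154; single reaction energies are shifted at least twice as much, 1.8 kcal/mol against 0.3 kcal/mol in the median; agreement between the two settings is counted; the accuracy of either level is a separate matter.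

Held against that rule, this pair's difference changes by 0.4 kcal/mol, within the rule's 0.5 kcal/mol; the methyl member lies lower at M06-2X/def2-TZVP, while at ωB97M-V/def2-TZVP no lower member can be named.

How often such an estimate holds was counted on some computed cases of the class; for further cases it may hold less often.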